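Question: which bonds are made and broken in `COC(=O)C[C:4](=O)[O:2]/[C:8](C)=[CH:1]\[C:3](C(F)(F)F)=[O:9]>>COC(=O)C[C:4](=O)[O:9]/[C:3](C(F)(F)F)=[CH:1]\[C:8](C)=[O:2]`, and what correction and margin go with the barrier of this step?

The step drawn here, read from left to right, is a 1,5-shift of an acyl group between the two oxygens of an enol ester of a 1,3-dicarbonyl compound.

O9-C4 has to form and O2-C4 has to break, and both bonds belong to one carbon, C4. C4 is the carbonyl carbon of the acyl group: it carries a doubly bonded oxygen of its own, which stays as drawn, and a methylene carbon, and that methylene carbon links on to a methyl ester group. In the reactant C4 is singly bonded to O2, the enol oxygen on C8. C8 also bears a methyl group and is doubly bonded to C1, which bears one hydrogen and C3. C3 bears a trifluoromethyl group and the ketone oxygen O9. Across the C1-C8 double bond, O2 and C3 are drawn on the same side. The atoms O2, C8, C1, C3 and O9 form an unbranched chain of five, with C4 bonded to one end of it in the reactant and to the other end in the product.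

Besides the two bonds at C4, four bonds of that chain change. C3-C1 rises to a double bond and C8-O2 rises to a double bond, while O9-C3 drops to a single bond and C1-C8 drops to a single bond. The bonds to hydrogen and to fluorine and the methyl ester group stay as drawn.

In the product O9 is the enol oxygen and carries the acyl group. The trifluoromethyl group now stands on the enol carbon C3, the methyl group on the ketone carbon C8, and O9 and C8 are drawn on the same side of the new C3-C1 double bond.

Both barriers count from the reactant at its lowest located minimum, at B3LYP-D3(BJ)/def2-SVP in the gas phase, with geometries and harmonic frequencies of that level; in this class one molecule passes through the saddle point. The energy that vibrations keep at absolute zero, the zero-point energy, differs between starting point and saddle point: that difference is added. The barrier goes from 12.8 kcal/mol in electronic energy to 11.9 kcal/mol with zero-point energy: by -0.9 kcal/mol. 213 reactions of the class are counted: their median correction is -0.5 kcal/mol, and four of five run from -0.9 kcal/mol to -0.3 kcal/mol. Among these reactions a correction of -0.5 kcal/mol brought the electronic barrier to the one with zero-point energy, within a margin of 0.4 kcal/mol, in at least four cases in five. 12.8 kcal/mol less 0.5 kcal/mol leaves 12.3 kcal/mol; computed: 11.9 kcal/mol; the gap, 0.4 kcal/mol, lies inside the margin.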